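On seeing the structures, the forecaster thought of a methyl group handed from one nitrogen to another while the molecule splits in two. What do the drawings themselves say?

The reactant is `N[NH:3]/[C:6](O)=[N:4]\[CH3:9]`. The products are `N[NH:3][CH3:9]` and `O[C:6]#[N:4]`. Between these pictures C9-N3 forms, C9-N4 breaks and N3-C6 breaks. The reacting atoms C9, N3, C6 and N4 make a ring of four atoms at the transition state.

What height did the forecaster reason toward? The forecaster pictured a flattened methyl carbon with both nitrogen partners at long distances. It reasoned that the small ring would bend the angle at C9 away from the straight line that such a transfer should want. The forecaster argued that N3-C6 would be costly to break as well. In the forecaster's view the hydroxyl group on C6 and the amino group on N3 could not make up for these costs. A large barrier was expected.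

What geometry did it reason toward? The forecaster expected C9-N4 to be stretched, with the methyl carbon roughly equally placed between the two nitrogens. The forecaster thought that N3-C6 should be much elongated though not severed. It reasoned that the transition state should be central.

What does the saddle point look like in the calculation? It shows 2.11 Å for C9-N3 and 2.33 Å for C9-N4 and 1.48 Å for N3-C6 at the transition state. On the two bonds to the methyl carbon: C9-N3 at the transition state, 2.11 Å, is shorter than C9-N4, 2.33 Å.

How far has each bond changed there? A word on the quantities is needed: charges are IAO charges and bond orders are Wiberg bond orders in the IAO basis, at B3LYP-D3(BJ)/def2-SVP on the data set's geometries. The methyl carbon has a bond order of 0.42 for C9-N3 at the transition state and a bond order of 0.41 for C9-N4. The ring bond that is to break has a bond order of 0.87 for N3-C6, and its neighbour has a bond order of 2.06 for C6-N4. In shares of the change, C9-N4 has made 60% of its change in bond order, and N3-C6 has made 20% of its change in bond order. For the bond that forms, C9-N3 has made 40% of its change in bond order. Over the set, the three forming and breaking bonds have made 40% of their change in bond order on average.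

How high is the barrier? The convention comes before the figures: unless something else is named, an energy here is an electronic energy at B3LYP-D3/TZVP in the gas phase, and a barrier is counted from the reactant as the data set optimised it on its own. The energies are the RGD1 data set's own, at B3LYP-D3/TZVP; the set assigned the saddle point to this reaction with a trained classifier and reports no path followed from it at a DFT level; bond orders and charges are ours, at B3LYP-D3(BJ)/def2-SVP on the data set's geometries. The calculation gives a barrier of 90.0 kcal/mol in electronic energy at B3LYP-D3/TZVP in the gas phase (above the reactant as the data set optimised it on its own). For the two sides it gives a reaction energy in electronic energy at B3LYP-D3/TZVP in the gas phase (between the molecules of the two sides, each as the data set optimised it on its own) that comes to 31.4 kcal/mol. For the back reaction it gives a reverse barrier in electronic energy at B3LYP-D3/TZVP in the gas phase (above the separate products, each as the data set optimised it on its own) that comes to 58.7 kcal/mol.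

What became of each item? On the barrier: the blind forecast of 58.0 kcal/mol for the barrier in electronic energy at B3LYP-D3/TZVP in the gas phase (above the reactant as the data set optimised it on its own) was 32.0 kcal/mol too low. On the breaking bond to the methyl carbon: the blind forecast of 2.10 Å for C9-N4 at the transition state was 0.23 Å too short. On the other breaking bond: the forecast of 1.95 Å for N3-C6 was 0.47 Å too long. On the place of the saddle point: the blind forecast that the transition state would be central does not hold: the saddle point is early.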